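`N[C:1](N)=[NH:9].C[CH2:6][OH:2]`

What do I see on the reacting atoms? C1 carries two amino groups and a double bond to the imine nitrogen N9. C6 is the methylene carbon of an ethyl group, and it carries the hydroxyl oxygen O2. The reaction as drawn is `N[C:1](N)=[NH:9].C[CH2:6][OH:2]>>C[CH2:6][NH:9][C:1](N)(N)[OH:2]`. I fix the bond changes now. C6-N9 forms. O2-C1 forms. C6-O2 breaks. C1-N9 drops to a single bond. C6, N9, C1 and O2 make up a ring of four atoms at the transition state.

Next I take up the forecaster's reasoning. The forecaster reasoned that N9 would have to reach C6 from the same side as the leaving oxygen, and that the angles of the ring would be compressed. The forecaster thought that a neutral oxygen would be a poor leaving group. It judged that C1 would be a weak electrophile, since the two amino groups would push electron density into it. The forecaster assumed that nothing charged would be there to lower the cost. The forecaster expected a costly step. It reasoned that N9 would be the strongest nucleophile and that C6 would be the best acceptor. The forecaster expected C6-N9 to start forming first, with C6-O2 lengthening in response. O2 should become a nucleophile only once largely freed, so O2-C1 would close last. The transition state should be central. The forecaster expected two stages, with a distinct later phase in which O2 would settle onto C1.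

Now I need energies. The level is B3LYP-D3(BJ)/def2-SVP in the gas phase and the energies are given in electronic energy, unless something else is named; a barrier is counted from the complex of the two partners. Bond orders are Wiberg bond orders in the IAO basis and charges are IAO charges.

Three bonds to watch: C6-N9, O2-C1, C6-O2. 3% into the stretch of the path in which the bonds change, the electronic energy at B3LYP-D3(BJ)/def2-SVP in the gas phase stands at 39.6 kcal/mol above the complex of the two partners; C6-N9 is 2.56 Å long (bond order 0.02), O2-C1 is 2.10 Å long (0.10), C6-O2 is 1.52 Å long (0.93).

How high is the top? The calculation finds a barrier of 93.5 kcal/mol in electronic energy above the complex of the two partners at ωB97M-V/def2-TZVP//B3LYP-D3(BJ)/def2-SVP in the gas phase. Beside it stands a barrier of 94.4 kcal/mol in electronic energy above the complex of the two partners at B3LYP-D3(BJ)/def2-SVP in the gas phase. The blind forecast of 58.0 kcal/mol for the barrier in electronic energy above the complex of the two partners at B3LYP-D3(BJ)/def2-SVP in the gas phase was 36.4 kcal/mol too low.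

Where does the transition state lie? The transition state comes at 49% of the stretch of the path in which the bonds change. As for its place, the blind forecast that the transition state would be central holds: judged by how far the bond changes have come at the transition state, 55% on average (under 40% early, over 60% late), the transition state is central; the per cent of the stretch says where it lies on the way, which is another measure.

I go back to C6-N9, O2-C1 and C6-O2. 50% into the stretch of the path in which the bonds change, the electronic energy at B3LYP-D3(BJ)/def2-SVP in the gas phase stands at 94.4 kcal/mol above the complex of the two partners; C6-N9 is 2.31 Å long (bond order 0.42), O2-C1 is 1.60 Å long (0.65), C6-O2 is 2.04 Å long (0.39). At 50% of that stretch the path is not yet at its end: the energy there lies 93.4 kcal/mol above the minimum at the product end of the path. For this step I note a 1.0 kcal/mol reaction energy in electronic energy between the minima at the two ends of the path at B3LYP-D3(BJ)/def2-SVP in the gas phase.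

Do the bonds change together or one after the other? C6-N9 reaches half of its change at 54% of the stretch of the path in which the bonds change, O2-C1 reaches half of its change at 40% of that stretch and C6-O2 reaches half of its change at 45% of that stretch. On this measure C6-O2 runs ahead of C6-N9, against the guess that it would lengthen in response. Concerning the sequence, the blind forecast that C6-N9 would change before O2-C1 along the path has the numbers leaning against it: they put O2-C1 ahead, though not by enough on every measure for a firm call. The forecast that the path would run in two stages does not hold: along the path the bonds change in one stage. B3LYP-D3(BJ)/def2-SVP puts this step's reaction energy too high: on the same geometries ωB97M-V/def2-TZVP gives -2.5 kcal/mol. In electronic energy the step is therefore downhill, not uphill.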